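`C[C:9]#[CH:8].C1CC1[S:6][OH:5]>>C/[CH:9]=[CH:8]/[S@:6](C1CC1)=[O:5]`

`C[C:9]#[CH:8].N#CC[S:6][OH:5]>>C/[CH:9]=[CH:8]/[S@@:6](CC#N)=[O:5]`

Each of the two reactions drawn here, read from left to right, is a syn addition of a sulfenic acid to an alkyne over five centres, giving the vinyl sulfoxide.

In both the cyclopropyl member and the cyanomethyl member, the alkyne is propyne: its terminal carbon C8 carries one hydrogen and its inner carbon C9 carries the methyl group. The partner in each reaction is a sulfenic acid, with S6 bonded to O5 and O5 bonded to H5. In both reactions the O5-H5 bond breaks, the C9-H5 bond forms and the C8-S6 bond forms, while the C9-C8 triple bond becomes a double bond and the S6-O5 single bond becomes a double bond. The one group that is changed stands directly on S6, an atom that gains a bond: the cyclopropyl member has a three-membered carbon ring there, and the cyanomethyl member has a methylene carbon bearing a cyano group. Each product is a sulfoxide, with O5 on S6 and a propenyl chain joined to S6 through C8.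

A barrier means, for both members, the height above the separated molecules; each structure is the one optimised in the gas phase, with the solvent model added by a single-point calculation; gaps of 1.0 kcal/mol or less are left uncalled; all barriers here are electronic energies from one level, B3LYP-D3(BJ)/def2-SVP. For the cyclopropyl member the barrier in the gas phase is 11.8 kcal/mol, for the cyanomethyl member it is 13.1 kcal/mol; the cyclopropyl member's is the lower by 1.3 kcal/mol. In a conductor-like polarizable continuum model of toluene the calculation gives 13.9 kcal/mol for the cyclopropyl member and 14.6 kcal/mol for the cyanomethyl member: 0.7 kcal/mol apart, and so too close to call. From the gas phase to the conductor-like model of toluene the cyclopropyl member's barrier moves by +2.1 kcal/mol and the cyanomethyl member's by +1.5 kcal/mol; the gap between the two, counted as the cyanomethyl member's barrier less the cyclopropyl member's, changes from +1.3 kcal/mol to +0.7 kcal/mol, by 0.6 kcal/mol. Taking the counted pairs of the class together, 274 pairs of 197 reactions, a single barrier moves by a median of 1.8 kcal/mol, the gap of a pair by a median of 0.2 kcal/mol, signs left aside; eight of ten gaps stay within 0.4 kcal/mol; among the 119 pairs with a called gap in the gas phase the order is the same in the conductor-like model of toluene for 111, the other way round for none and too close to call for 8; this pair is among those counted. Should a further pair of this class come up, carry the gap over from the gas phase to the conductor-like model of toluene unchanged and allow 0.4 kcal/mol, which covers eight cases of ten; a single barrier is another matter: its median move, 1.8 kcal/mol, is at least twice the gap's, 0.2 kcal/mol; these numbers leave aside how near the continuum model comes to the truth. Here the gap moves by 0.6 kcal/mol, which is beyond the allowance of 0.4 kcal/mol; and the order that is called in the gas phase cannot be called in the conductor-like model of toluene.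

How often such an estimate holds was counted on some computed cases of the class; for further cases it may hold less often.

B3LYP-D3(BJ)/def2-SVP puts the gas-phase barriers too low: on the same geometries ωB97M-V/def2-TZVP gives 19.0 kcal/mol for the cyclopropyl member and 19.3 kcal/mol for the cyanomethyl member. By those values the two barriers are too close to rank.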